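Start with the aldehyde as drawn. In `CC(C)([CH:5]=[O:9])c1ccco1` the carbonyl carbon C5 carries one hydrogen and a quaternary carbon, and that carbon bears two methyl groups and the 2-furyl ring. In `CC(C)(C=O)c1ccncc1` the same carbon bears the 4-pyridyl ring instead. Both aldehydes meet the amine borane `[BH3-][NH3+]`, and the 2-furyl case is drawn as `[BH3-:6][NH3+:3].CC(C)(c1ccco1)[CH:5]=[O:9]>>[BH2:6][NH2:3].CC(C)(c1ccco1)[CH2:5][OH:9]`. H3-O9 and H6-C5 form, while H3-N3 and B6-H6 break. The ring that was swapped stands on no reacting atom: it hangs on the carbon next to C5.

The forecaster reasoned that the saturated carbon would keep the ring from conjugating with the carbonyl. The forecaster expected any effect of the ring to arrive by induction and strongly damped. The forecaster thought that the 4-pyridyl ring would make C5 slightly more electrophilic and ease the hydride transfer. It reasoned that the 2-furyl ring would do less of this. It pictured a weak contact from a hydrogen on nitrogen to the furan oxygen, and it thought this might help the 2-furyl member a little. The forecaster concluded that the two small effects would oppose each other, and that the barriers would come out about the same with a gap too small to call.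

What follows is electronic energy at ωB97M-V/def2-TZVP on geometries from B3LYP-D3(BJ)/def2-SVP in the gas phase wherever nothing else is named, with each barrier counted from the separated molecules. On the two barriers, the blind forecast that the two barriers would come out about the same does not hold: the barrier in electronic energy above the separated molecules at ωB97M-V/def2-TZVP//B3LYP-D3(BJ)/def2-SVP in the gas phase for the 4-pyridyl member, 1.2 kcal/mol, is lower than that for the 2-furyl member, 3.9 kcal/mol. The blind forecast of 0.5 kcal/mol for the gap between the two barriers in electronic energy above the separated molecules at ωB97M-V/def2-TZVP//B3LYP-D3(BJ)/def2-SVP in the gas phase came out 2.2 kcal/mol too small. In the calculation, the barrier in electronic energy above the separated molecules at ωB97M-V/def2-TZVP//B3LYP-D3(BJ)/def2-SVP in the gas phase of the 4-pyridyl member lies 2.7 kcal/mol below that of the 2-furyl member.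

Now the saddle points themselves. Charges are IAO charges and bond orders are Wiberg bond orders in the IAO basis, at B3LYP-D3(BJ)/def2-SVP. The bond to ask about at C5 is H6-C5: the 2-furyl member shows an H6-C5 distance of 1.41 Å at the transition state of the 2-furyl member, and the 4-pyridyl member shows an H6-C5 distance of 1.38 Å at the transition state of the 4-pyridyl member. At O9, H3-O9 at the transition state of the 2-furyl member, 1.36 Å, is shorter than that bond at the transition state of the 4-pyridyl member, 1.40 Å. For the move of H3, at the transition state of the 2-furyl member, H3-O9 and H3-N3 are about equally far along, and for the move of H6, at the transition state of the 2-furyl member, B6-H6 and H6-C5 are about equally far along. Turning to the 4-pyridyl member, H3-O9 and H3-N3 are about equally far along at the transition state of the 4-pyridyl member, and B6-H6 and H6-C5 are about equally far along at the transition state of the 4-pyridyl member. Across its two moving hydrogens, at the transition state of the 4-pyridyl member, H6-C5 is further along than H3-O9. The transition state is early in both members. For the remaining bonds and the atoms in play, the two members are about the same in the H3-N3 distance, the B6-H6 distance, the charge on H3, the charge on N3, the charge on B6, the charge on H6, the charge on C5 and the charge on O9, all at the transition state.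

At the end of the step, with the alcohol and `BN` formed, the reaction energy in electronic energy between the separate, relaxed molecules of the two sides at ωB97M-V/def2-TZVP//B3LYP-D3(BJ)/def2-SVP in the gas phase for the 2-furyl member, -24.9 kcal/mol, and that for the 4-pyridyl member, -24.6 kcal/mol, are about the same. The barrier in electronic energy above the separated molecules at B3LYP-D3(BJ)/def2-SVP in the gas phase for the 4-pyridyl member, -5.0 kcal/mol, is lower than that for the 2-furyl member, -1.7 kcal/mol.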